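`CC(C)[C@@H:2]1[C:1](C)=[CH:5][C:9]1=O`

An isopropyl group and a hydrogen sit on C2, a methyl group sits on C1, a hydrogen sits on C5, and a carbonyl oxygen sits on C9 in the reaction `CC(C)[C@@H:2]1[C:1](C)=[CH:5][C:9]1=O>>CC(C)/[CH:2]=[C:1](\C)[CH:5]=[C:9]=O`. As drawn, from left to right, this step is an electrocyclic ring opening of a cyclobutenone to a vinylketene. The reactant is a four-membered ring of C1, C2, C9 and C5, with a double bond between C1 and C5. C9 is the carbonyl carbon of that ring, and C2 is its one stereocentre as drawn. The product is an open chain that runs from C2 through C1 and C5 to C9, with the oxygen at its end. C9-C2 breaks, and the ring is lost. The product side has no bond between atoms that were unbonded in the reactant. C1-C2 rises to a double bond, and C5-C1 drops to a single bond. C9-C5 rises to a double bond, which gives C9 two double bonds, the other one to oxygen. Reaction energies are differences between the reactant and the product, each at its lowest located minimum; the energies are electronic, in the gas phase; one set of geometries, optimised at B3LYP-D3(BJ)/def2-SVP, serves both levels. This step's reaction energy is 0.1 kcal/mol at B3LYP-D3(BJ)/def2-SVP and -2.9 kcal/mol at B3LYP-D3(BJ)/def2-TZVP: a shift of -3.0 kcal/mol; so the reaction energy changes sign with the level. In this class, with 919 steps counted, the same change of level shifts the reaction energy by -1.8 kcal/mol in the median, by -2.9 kcal/mol to -0.7 kcal/mol in eight of ten; among those counted, this step lies under that span. For a further step in this class, its reaction energy at B3LYP-D3(BJ)/def2-SVP less 1.8 kcal/mol stands for the one at B3LYP-D3(BJ)/def2-TZVP, give or take 1.1 kcal/mol, as far as that span reaches from the median; such a margin covers the move from one level to the other and says nothing of the error left at the second. Applied to this step, the rule turns 0.1 kcal/mol into -1.7 kcal/mol (less 1.8 kcal/mol); the value computed at B3LYP-D3(BJ)/def2-TZVP is -2.9 kcal/mol; 1.2 kcal/mol apart, outside the margin. For steps of this kind the more reliable ωB97M-V/def2-TZVP puts the reaction energy about 4 kcal/mol higher than B3LYP-D3(BJ)/def2-TZVP does, which would make it about +1 kcal/mol for this step. In electronic energy the step then lies too near zero to be called uphill or downhill.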